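The bonds to be made and broken are read from the labelled equation `Brc1ccc([CH2:6][OH:5])cc1.C1CC[C:9](=[O:1])C1>>Brc1ccc([CH:6]=[O:5])cc1.C1CC[CH:9]([OH:1])C1`: H6-C6 and O5-H5 break, H6-C9 and H5-O1 form. As drawn, from left to right, this step is an uncatalysed transfer of two hydrogens from an alcohol to a carbonyl group.

The alcohol is para-bromobenzyl alcohol. Its benzene ring carries a bromine atom and, para to it, a side chain of one carbon, C6. C6 bears the benzene ring, the oxygen O5, the named hydrogen H6 and one further hydrogen, which has no label and is bonded to C6 on both sides of the equation. O5 bears C6 and H5. The two hydrogens to be transferred thus stand on neighbouring atoms, H6 on carbon and H5 on oxygen.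

The other molecule is cyclopentanone, a ring of five carbon atoms with one oxygen outside the ring. C9 is the ring carbon that bears this oxygen, O1, through a double bond, and its two remaining bonds go to the methylene carbons on either side of it. Neither C9 nor O1 carries a hydrogen in the ketone. No atom on either side of the equation bears a formal charge.

Both carbon-oxygen bonds change in order: C6-O5, single in the alcohol, rises to a double bond, and C9-O1, double in the ketone, drops to a single bond. The bromine atom, the benzene ring and the four methylene groups of the five-membered ring stand outside the list of changing bonds.

The products are para-bromobenzaldehyde, with a new carbonyl group at C6, and cyclopentanol, in which C9 now bears the former H6 and O1 now bears the former H5.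

In this class two molecules meet at the saddle point; level, geometries and harmonic frequencies: B3LYP-D3(BJ)/def2-SVP; ideal gases, 298.15 K, 1 atm each; barriers count from the separated molecules. Added here are the changes in zero-point energy and thermal enthalpy and the entropy term, which is minus the temperature times the change in entropy. A correction of +9.1 kcal/mol leads from 19.5 kcal/mol in electronic energy to 28.6 kcal/mol in free energy. The entropy term alone comes to +12.6 kcal/mol: at the saddle point two molecules move as one unit, and free motion has turned into vibration. In the 91 reactions counted for this class the median correction is +9.7 kcal/mol, four in five from +8.9 kcal/mol to +10.4 kcal/mol; here it lies inside that range. For a further reaction of the class: its electronic barrier plus 9.7 kcal/mol, margin 0.8 kcal/mol: enough in at least four of five counted reactions. This reaction's own sum, 29.2 kcal/mol, misses the computed 28.6 kcal/mol by 0.6 kcal/mol: inside the margin. B3LYP-D3(BJ)/def2-SVP puts this step's electronic barrier too low: on the same geometries ωB97M-V/def2-TZVP gives 28.9 kcal/mol.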